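How far apart do the two computed barriers of this step lie, and what do I allow for on a next step like it?

Let us begin with the drawing, `C[C:7](N)=[O:3].O=[CH:5][CH3:8]>>C[C:7](N)([O:3][CH:5]=O)[CH3:8]`: on the left, C7 of acetamide carries a methyl group and an amino group besides its double bond to O3, and C5 of acetaldehyde carries one hydrogen, a doubly bonded oxygen and the methyl carbon C8. What changes in this step is this: a carbon-carbon bond forms, a carbon-oxygen bond forms, a carbon-carbon bond breaks and a carbon-oxygen double bond becomes a single bond; the class of this step holds steps that start from two molecules, taken from a public data set and computed anew, that share one pattern of such changes with it. For the class it counts which bonds change and which of them share an atom, nothing else in the molecules; no member has more than 10 non-hydrogen atoms.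

Now put the labels on those changes. The methyl carbon C8 changes partners: C8-C5 breaks and C7-C8 forms. The oxygen O3 of the amide gains the aldehyde carbon as a partner: C5-O3 forms, and C7-O3 drops to a single bond. At the saddle point the reacting atoms C7, O3, C5 and C8 form a ring of four atoms. New in the product `C[C:7]([CH3:8])(N)[O:3][CH:5]=O` is a saturated C7, which bears two methyl groups, the amino group and O3; O3 links it to C5, now a formyl carbon with its hydrogen and its doubly bonded oxygen.

Counted from the separated molecules: electronic energies, gas phase, geometries from B3LYP-D3(BJ)/def2-SVP throughout. The barrier of this step: 62.5 kcal/mol at B3LYP-D3(BJ)/def2-SVP; 66.4 kcal/mol at ωB97M-V/def2-TZVP; the move, +3.9 kcal/mol. Its class, 73 steps computed alike, has a median of +3.8 kcal/mol for that change, with eight of ten from +2.1 kcal/mol to +5.8 kcal/mol: this step lies inside that span. The barrier at ωB97M-V/def2-TZVP of a next step computed alike is estimated by its barrier at B3LYP-D3(BJ)/def2-SVP with the class's median added, give or take 2.0 kcal/mol: in the class itself that held for eight of ten or more of the steps. This step's own barriers, 62.5 kcal/mol at B3LYP-D3(BJ)/def2-SVP and 66.4 kcal/mol at ωB97M-V/def2-TZVP, differ by 3.9 kcal/mol; with the median added the sum reads 66.3 kcal/mol and misses by 0.1 kcal/mol: within the allowance. This step is one of the 73 steps counted.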